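Start with the two drawings. The heterodiene of the formyl member is `[CH2:2]=[CH:7][CH:3]=[O:6]`, that of the trifluoroacetyl member is `FC(F)(F)[C:3]([CH:7]=[CH2:2])=[O:6]`, and both meet the same cyclic enol ether, `C1CO[CH:8]=[CH:9]C1`. In each case C2-C9 forms and O6-C8 forms, and the reacting atoms make a ring of six atoms at an endo transition state. The one thing changed is the carbonyl group that hangs on C7. Inside that group, C3 carries a hydrogen in one heterodiene and a trifluoromethyl group in the other. C3 gets no new bond of its own. It stands next to O6, which does, and next to C7. The ring oxygen of the enol ether is bonded to C8.

The forecaster reasoned that the enol ether would push electron density through C9 toward the heterodiene. It reasoned that the rate should depend on how strongly the heterodiene accepts that density. The trifluoromethyl group was expected to pull density out of the four-atom unit and to strengthen its interaction with the enol ether. The forecaster thought that the group would add hardly any hindrance at C3, away from both new bonds. It therefore expected the trifluoroacetyl member to have the clearly lower barrier, with a definite figure named for the gap.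

A word on conventions: energies are given in electronic energy at ωB97M-V/def2-TZVP//B3LYP-D3(BJ)/def2-SVP in the gas phase, unless something else is named, and a barrier is counted from the separated molecules. As to which of the two comes out below, the blind forecast that the trifluoroacetyl member would have the lower barrier holds: the barrier in electronic energy above the separated molecules at ωB97M-V/def2-TZVP//B3LYP-D3(BJ)/def2-SVP in the gas phase for the trifluoroacetyl member, 17.1 kcal/mol, is lower than that for the formyl member, 23.7 kcal/mol. Set side by side, the barrier in electronic energy above the separated molecules at ωB97M-V/def2-TZVP//B3LYP-D3(BJ)/def2-SVP in the gas phase of the trifluoroacetyl member lies 6.6 kcal/mol below that of the formyl member. The blind forecast of 4.0 kcal/mol for the gap by which the trifluoroacetyl member would lie below the other, both barriers taken in electronic energy above the separated molecules at ωB97M-V/def2-TZVP//B3LYP-D3(BJ)/def2-SVP in the gas phase, came out 2.6 kcal/mol too small.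

Now the transition states, bond by bond; bond orders are Wiberg bond orders in the IAO basis and charges are IAO charges, at B3LYP-D3(BJ)/def2-SVP. The carbon-carbon bond is the one to ask about at the start. In the calculation, at the transition state of the formyl member, O6-C8 is less advanced than C2-C9, and C2-C9 is further along than O6-C8 at the transition state of the trifluoroacetyl member. How evenly do the bonds change? The computed saddle points show a synchronicity of 0.55 at the transition state of the formyl member and a synchronicity of 0.50 at the transition state of the trifluoroacetyl member. On position along the path, the transition state is early in both members. For the charges on the reacting atoms, the two members are about the same in the mean share of their change in bond order that the two forming bonds have made, the charge on C2, the charge on O6, the charge on C9 and the charge on C8, all at the transition state. At the end of the step, the reaction energy in electronic energy between the separate, relaxed molecules of the two sides at ωB97M-V/def2-TZVP//B3LYP-D3(BJ)/def2-SVP in the gas phase for the formyl member, -33.7 kcal/mol, is higher than that for the trifluoroacetyl member, -37.6 kcal/mol. With the geometry's own method, the barrier in electronic energy above the separated molecules at B3LYP-D3(BJ)/def2-SVP in the gas phase for the formyl member, 17.0 kcal/mol, is higher than that for the trifluoroacetyl member, 9.6 kcal/mol.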